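Study note on one step, to reread before trusting any number. The forecaster could see the structures, the bonds that change, the level, the medium and what was asked. It could see no number of the calculation: no energy, no length, no bond order.

The step as drawn: `C[C:1](=O)[C@:6]1(C)[CH:2]=[CH:9][C:8](C(F)(F)F)=[CH:5]1>>C[C:1](=O)[C@H:2]1[C:6](C)=[CH:5][C:8](C(F)(F)F)=[CH:9]1`. Reading the drawing first. The ring of the reactant has five carbons. Going round it, the atoms are C6, C2, C9, C8, C5 and back to C6. C6 has four carbon neighbours: C1, the methyl carbon, C2 and C5. C1 is the carbonyl carbon of the acetyl group, and the trifluoromethyl group stands on C8. The drawn double bonds lie between C2 and C9 and between C8 and C5. On the right-hand side C1 sits on C2, which keeps one hydrogen, while the methyl stays on C6 and the trifluoromethyl group stays on C8. So C1-C6 breaks and C1-C2 forms. C6-C5 rises to a double bond and C9-C8 rises to a double bond. C2-C9 drops to a single bond and C8-C5 drops to a single bond.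

The step drawn here, read from left to right, is a [1,5]-sigmatropic shift of an acyl group around a cyclopentadiene ring.

Now the forecaster's reasoning, from the structures alone. The forecaster pictured C1 bridging C6 and C2 on its way across. The forecaster reasoned that an acyl group should be among the better migrating groups. It reasoned that the carbonyl carbon could use its pi system on the diene termini, and that this would bring the barrier below that of a plain alkyl shift. The methyl on C6 was thought to lift the starting point a little. The forecaster judged the trifluoromethyl group too remote to change the barrier much. The forecaster concluded with a single figure for the barrier.

For the shape of the saddle point, the forecaster reasoned that the product diene would lie below the reactant in energy. It concluded that the transition state should be early, on the reactant side. The forecaster inferred that C1-C6 should stay shorter than C1-C2 there, and it guessed a length for each.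

Now the calculation. The path runs in one stage. The height of the climb comes next. Barriers are counted from the reactant at its lowest located minimum; unless something else is named they are given in electronic energy, in the gas phase, at B3LYP-D3(BJ)/def2-SVP. The climb comes out as a barrier in electronic energy above the reactant at its lowest located minimum at B3LYP-D3(BJ)/def2-SVP in the gas phase that comes to 17.4 kcal/mol. The blind forecast of 22.0 kcal/mol for the barrier in electronic energy above the reactant at its lowest located minimum at B3LYP-D3(BJ)/def2-SVP in the gas phase was 4.6 kcal/mol too high. The overall step carries a reaction energy in electronic energy between the separate, relaxed molecules of the two sides at B3LYP-D3(BJ)/def2-SVP in the gas phase that comes to -3.0 kcal/mol.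

Then the geometry, one bond at a time, starting with the bond that forms. As a yardstick the path offers C1-C2 measuring 1.55 Å at the product end of the path, and the optimised structure has C1-C2 measuring 1.95 Å at the transition state. The forecast of 2.25 Å for C1-C2 was 0.30 Å too long. For the bond that breaks, the yardstick is C1-C6 measuring 1.57 Å at the reactant end of the path, and the optimised structure has C1-C6 measuring 1.95 Å at the transition state. The forecast of 2.10 Å for C1-C6 was 0.15 Å too long, which counts as a hit.

One convention for what comes next: by bond order is meant the Wiberg bond order in the IAO basis, by charge the IAO charge. What does the migrating carbon carry? The calculation sets a charge of 0.39 e on C1 at the reactant end of the path beside a charge of 0.40 e on C1 at the transition state. Around the ring, the transition state has a C6-C5 bond order of 1.32 and a C9-C8 bond order of 1.38. The other two ring bonds on my list stand at a C2-C9 bond order of 1.37 and a C8-C5 bond order of 1.41.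

How far have the two reacting bonds come? The transition state has a C1-C2 bond order of 0.39 and a C1-C6 bond order of 0.40. C1-C2 has made 41% of its change in bond order, and C1-C6 has made 56% of its change in bond order. On average the two forming and breaking bonds stand at 49% of their change in bond order. The blind forecast that the transition state would be early does not hold: the saddle point is central.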